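Question: for the rearrangement `C/[C:3](=[CH:1]/O)[NH:6][CH2:8][CH2:7]C>>C/[C:3]([C@H:1](O)[CH2:7]C)=[NH+:6]/[CH2-:8]`, how does the computed barrier differ among the levels applied to its stationary points?

Answer. Start with the groups around the reacting atoms in `C/[C:3](=[CH:1]/O)[NH:6][CH2:8][CH2:7]C`. C1 is an alkene carbon that bears a hydroxyl group and one hydrogen. Its partner in the double bond, C3, carries a methyl group and the nitrogen N6. N6 holds one hydrogen and a propyl chain, in which C8 is the methylene next to nitrogen, C7 the methylene beyond it, and a methyl group ends the chain.

In the product `C/[C:3]([C@H:1](O)[CH2:7]C)=[NH+:6]/[CH2-:8]` the ethyl part of that chain sits on C1. C7-C1 forms and C8-C7 breaks. C3-C1 drops to a single bond, and N6-C3 rises to a double bond. C8 stays on N6 as a methylene end drawn with a negative formal charge, next to a nitrogen drawn with a positive one. C1 becomes a stereocentre with hydroxyl, hydrogen, ethyl and C3 around it. At the saddle point the reacting atoms C1, C3, N6, C8 and C7 form a ring of five atoms.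

The saddle point and the minima on both sides were optimised at B3LYP-D3(BJ)/def2-SVP; every other level enters as a single point on those structures. How high is the barrier for moving an ethyl group from one carbon to another in this way? Which way, and by how much, does each other level shift it?

The convention comes before any energy: barriers are counted from the minimum at the reactant end of the path; unless something else is named they are given in electronic energy, in the gas phase, at B3LYP-D3(BJ)/def2-SVP.

The shifts are taken in turn, beginning with the level that keeps the basis set. In the calculation, going from B3LYP-D3(BJ)/def2-SVP to B3LYP/def2-SVP//B3LYP-D3(BJ)/def2-SVP, in electronic energy in the gas phase, raises the barrier, counted from the minimum at the reactant end of the path, by 2.1 kcal/mol. For the remaining level, going from B3LYP-D3(BJ)/def2-SVP to ωB97M-V/def2-TZVP//B3LYP-D3(BJ)/def2-SVP, in electronic energy in the gas phase, raises the barrier, counted from the minimum at the reactant end of the path, by 6.5 kcal/mol.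

Now the barriers themselves, in the same order of levels: with the saddle point and the minima on both sides kept as optimised at B3LYP-D3(BJ)/def2-SVP, the barrier in electronic energy above the minimum at the reactant end of the path in the gas phase comes to 83.2 kcal/mol at B3LYP-D3(BJ)/def2-SVP, 85.3 kcal/mol at B3LYP/def2-SVP and 89.7 kcal/mol at ωB97M-V/def2-TZVP.

What does the step cost between its two end minima? The geometry's own level gives a reaction energy of 30.1 kcal/mol in electronic energy between the minima at the two ends of the path at B3LYP-D3(BJ)/def2-SVP in the gas phase. Next stands a reaction energy of 30.4 kcal/mol in electronic energy between the minima at the two ends of the path at B3LYP/def2-SVP//B3LYP-D3(BJ)/def2-SVP in the gas phase. The series closes with a reaction energy of 35.3 kcal/mol in electronic energy between the minima at the two ends of the path at ωB97M-V/def2-TZVP//B3LYP-D3(BJ)/def2-SVP in the gas phase.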